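Which bonds have to be made and broken in `COB(OC)[C:9]1=[CH:2][C@@H:11]2[C:6](C)=[CH:4][C@H:3]1[C:1](=O)[O:7]2>>COB(OC)[c:9]1[cH:3][cH:4][c:6](C)[cH:11][cH:2]1.O=[C:1]=[O:7]`? C3-C1 and C11-O7 have to break, and the drawing shows no bond forming between atoms that were apart. C3 and C11 are the two bridgeheads, and C1 and O7 form the bridge between them, with the carbonyl oxygen on C1. That bridge leaves as `O=[C:1]=[O:7]`, and O7-C1 rises to a double bond. What stays is the ring of six carbons C3, C9, C2, C11, C6 and C4, which carries the dimethoxyboryl group on C9 and the methyl group on C6 and comes out as `COB(OC)c1ccc(C)cc1`.

As drawn, from left to right, this step is a retro-Diels-Alder loss of carbon dioxide from the bicyclic adduct of a 2-pyrone and an alkyne.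

The saddle point and the minima on both sides were optimised at B3LYP-D3(BJ)/def2-SVP in gas phase, and every other level here is a single point on those structures. What has to be known? How high is the barrier at the level of the structures, and what does each other level give for it? And what becomes of the energy between the two sides?

Energies are given in electronic energy at B3LYP-D3(BJ)/def2-SVP in the gas phase, unless something else is named, and a barrier is counted from the reactant at its lowest located minimum. The bicyclic reactant `COB(OC)C1=C[C@H]2OC(=O)[C@@H]1C=C2C` faces a barrier of 16.8 kcal/mol in electronic energy above the reactant at its lowest located minimum at B3LYP-D3(BJ)/def2-SVP in the gas phase. The first single point brings a barrier of 16.2 kcal/mol in electronic energy above the reactant at its lowest located minimum at B3LYP/6-31G(d)//B3LYP-D3(BJ)/def2-SVP in the gas phase. Its neighbour on another basis set has a barrier of 16.9 kcal/mol in electronic energy above the reactant at its lowest located minimum at B3LYP/def2-SVP//B3LYP-D3(BJ)/def2-SVP in the gas phase. Turning to another functional, the calculation shows a barrier of 20.6 kcal/mol in electronic energy above the reactant at its lowest located minimum at PBE0-D3(BJ)/def2-SVP//B3LYP-D3(BJ)/def2-SVP in the gas phase. One further functional on that basis set brings a barrier of 22.3 kcal/mol in electronic energy above the reactant at its lowest located minimum at ωB97X-D/def2-SVP//B3LYP-D3(BJ)/def2-SVP in the gas phase. The remaining level has both its own functional and its own basis set, and there the step has a barrier of 22.0 kcal/mol in electronic energy above the reactant at its lowest located minimum at M06-2X/6-311+G(d,p)//B3LYP-D3(BJ)/def2-SVP in the gas phase.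

Now the two ends of the step, with `COB(OC)C1=C[C@H]2OC(=O)[C@@H]1C=C2C` on one side and both products on the other. The level of the structures brings a reaction energy of -43.1 kcal/mol in electronic energy between the separate, relaxed molecules of the two sides at B3LYP-D3(BJ)/def2-SVP in the gas phase. The first single point has a reaction energy of -47.8 kcal/mol in electronic energy between the separate, relaxed molecules of the two sides at B3LYP/6-31G(d)//B3LYP-D3(BJ)/def2-SVP in the gas phase. Next stands a reaction energy of -49.1 kcal/mol in electronic energy between the separate, relaxed molecules of the two sides at B3LYP/def2-SVP//B3LYP-D3(BJ)/def2-SVP in the gas phase. The calculation then shows a reaction energy of -36.2 kcal/mol in electronic energy between the separate, relaxed molecules of the two sides at PBE0-D3(BJ)/def2-SVP//B3LYP-D3(BJ)/def2-SVP in the gas phase. Beside it comes a reaction energy of -39.5 kcal/mol in electronic energy between the separate, relaxed molecules of the two sides at ωB97X-D/def2-SVP//B3LYP-D3(BJ)/def2-SVP in the gas phase. The remaining level has a reaction energy of -40.8 kcal/mol in electronic energy between the separate, relaxed molecules of the two sides at M06-2X/6-311+G(d,p)//B3LYP-D3(BJ)/def2-SVP in the gas phase.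

How far does each barrier lie from the one at the level of the structures? For the first single point, in electronic energy in the gas phase, the change from B3LYP-D3(BJ)/def2-SVP to B3LYP/6-31G(d)//B3LYP-D3(BJ)/def2-SVP moves the barrier, counted from the reactant at its lowest located minimum, by 0.6 kcal/mol, which counts as about the same. On the neighbouring basis set, in electronic energy in the gas phase, the change from B3LYP-D3(BJ)/def2-SVP to B3LYP/def2-SVP//B3LYP-D3(BJ)/def2-SVP moves the barrier, counted from the reactant at its lowest located minimum, by 0.1 kcal/mol, which counts as about the same. For the next functional, in electronic energy in the gas phase, the change from B3LYP-D3(BJ)/def2-SVP to PBE0-D3(BJ)/def2-SVP//B3LYP-D3(BJ)/def2-SVP raises the barrier, counted from the reactant at its lowest located minimum, by 3.8 kcal/mol. For the one behind it, in electronic energy in the gas phase, the change from B3LYP-D3(BJ)/def2-SVP to ωB97X-D/def2-SVP//B3LYP-D3(BJ)/def2-SVP raises the barrier, counted from the reactant at its lowest located minimum, by 5.5 kcal/mol. And for the remaining level, in electronic energy in the gas phase, the change from B3LYP-D3(BJ)/def2-SVP to M06-2X/6-311+G(d,p)//B3LYP-D3(BJ)/def2-SVP raises the barrier, counted from the reactant at its lowest located minimum, by 5.2 kcal/mol.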